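`CC(C)O[C@@H:2]1[C:9](C)=[CH:5][S:4]1>>CC(C)O/[CH:2]=[C:9](\C)[CH:5]=[S:4]`

`C[C:9]1=[CH:5][S:4][C@H:2]1c1ccoc1>>C/[C:9]([CH:5]=[S:4])=[CH:2]\c1ccoc1`

The two reactions shown share their class: either one, taken from left to right as drawn, is a four-electron ring opening of a 2H-thiete.

The isopropoxy member and the 3-furyl member are built on the same frame: a four-membered ring of C2, C9, C5 and S4, with a methyl group on C9 and one hydrogen each on C5 and C2. On the left-hand side of each reaction stands this ring, with S4 bonded to both C2 and C5 and a double bond between C5 and C9. On the right-hand side stands an open chain of C2, C9, C5 and S4, with a carbon-sulfur double bond at one end. The bond changes are the same in both members. S4-C2 breaks, and no bond forms between atoms that were unbonded on the left. S4-C5 rises to a double bond, C9-C2 rises to a double bond, and C5-C9 drops to a single bond. The one changed group stands on C2: the isopropoxy member has an isopropoxy group there, joined through its oxygen, and the 3-furyl member has a furan ring, joined through a ring carbon. That places the group directly on an atom whose bonds change, on both sides: on the left C2 is a ring atom bonded to S4, and on the right it is the chain end, doubly bonded to C9.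

The structures of reactants and products were optimised once, at B3LYP-D3(BJ)/def2-SVP, and both levels use them; right-hand side less left-hand side, taken between the reactant and the product, each at its lowest located minimum: that is either member's reaction energy; a difference of 1.0 kcal/mol or less is too close to call; above that, the lower reaction energy is the more negative or less positive one; only the level changes; the reaction energies stay electronic and in the gas phase.

At B3LYP-D3(BJ)/def2-SVP, -15.8 kcal/mol is computed as the reaction energy of the isopropoxy member, -12.9 kcal/mol as that of the 3-furyl member: the isopropoxy member is lower in reaction energy by 2.9 kcal/mol.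

For the reaction energy at B3LYP-D3(BJ)/def2-TZVP the calculation returns -15.2 kcal/mol for the isopropoxy member and -12.3 kcal/mol for the 3-furyl member; the isopropoxy member's reaction energy is the lower of the two, by 2.9 kcal/mol.

The 3-furyl member's reaction energy less the isopropoxy member's equals the energy of an exchange on paper, in which the 3-furyl member's reaction runs forwards and the isopropoxy member's backwards.

The step from B3LYP-D3(BJ)/def2-SVP to B3LYP-D3(BJ)/def2-TZVP changes the reaction energy of the isopropoxy member by +0.6 kcal/mol and that of the 3-furyl member by +0.6 kcal/mol; the difference is +2.9 kcal/mol both times: unchanged to the tenth.

Within the class (120 counted pairs from 97 reactions), one reaction energy shifts by 0.3 kcal/mol and a pair's difference by 0.5 kcal/mol (median sizes); in eight pairs out of ten the difference changes by 1.0 kcal/mol at most; 87 pairs can be ranked at B3LYP-D3(BJ)/def2-SVP, and at B3LYP-D3(BJ)/def2-TZVP the ranking is unchanged in 84, reversed in none and lost, as too close, in 3; this pair was itself counted for the class.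

Given a further pair from this class, carry the difference at B3LYP-D3(BJ)/def2-SVP over unchanged; eight times out of ten the difference at B3LYP-D3(BJ)/def2-TZVP lies within 1.0 kcal/mol of that; the ranking is kept in 84 of 87 ranked pairs; here the difference is no steadier than a single reaction energy, whose median shift is 0.3 kcal/mol against 0.5 kcal/mol; the 1.0 kcal/mol reflects how the differences scatter, not how accurate either level is.

The rule holds exactly here: the difference is the same to the tenth at both settings; the ranking is the same both times: the isopropoxy member lies lower at B3LYP-D3(BJ)/def2-SVP and at B3LYP-D3(BJ)/def2-TZVP.

How often such an estimate holds was counted on some computed cases of the class; for further cases it may hold less often.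

On the same geometries the more reliable ωB97M-V/def2-TZVP gives reaction energies of -9.6 kcal/mol for the isopropoxy member and -5.2 kcal/mol for the 3-furyl member.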